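`C[CH:2]=[O:6].C[C:7]([OH:9])=[C:4](C)C`

Six atoms make up the ring in which the bonds change at the saddle point: C2, O6, H9, O9, C7 and C4. Two molecules supply them. The aldehyde `C[CH:2]=[O:6]` brings the carbonyl pair C2 and O6. The enol `C[C:7]([OH:9])=[C:4](C)C` brings the hydroxyl group O9-H9, the carbon C7 that bears it, and the neighbouring carbon C4 with its two methyl groups. The product is `C[CH:2]([OH:6])[C:4](C)(C)[C:7](C)=[O:9]`.

Reading the drawn structures round the ring gives the changes one by one. C4-C2 forms and joins the two molecules. H9-O6 forms, while O9-H9 breaks, so the hydrogen passes from the enol oxygen to the aldehyde oxygen. C7-C4 drops to a single bond. C7-O9 rises to a double bond, which leaves a ketone where the enol stood. C2-O6 drops to a single bond, and O6 ends as the oxygen of an alcohol.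

The saddle point and the minima on both sides of it were optimised at B3LYP-D3(BJ)/def2-SVP in the gas phase. Every other level enters as a single point on those same structures. What remains open is a matter of energy. How high does the saddle point lie above the two separated molecules at the level of the geometry? What does each of the other three levels give for the same climb? How many kilocalories per mole separate each of them from the geometry's own level?

An energy needs its convention beforehand: barriers are counted from the separated molecules; unless something else is named they are given in electronic energy, in the gas phase, at B3LYP-D3(BJ)/def2-SVP. At the geometry's own level the calculation finds a 2.7 kcal/mol barrier in electronic energy above the separated molecules at B3LYP-D3(BJ)/def2-SVP in the gas phase. The single point with the same basis set yields an 11.0 kcal/mol barrier in electronic energy above the separated molecules at B3LYP/def2-SVP//B3LYP-D3(BJ)/def2-SVP in the gas phase. Next stands a 7.5 kcal/mol barrier in electronic energy above the separated molecules at M06-2X/def2-TZVP//B3LYP-D3(BJ)/def2-SVP in the gas phase. The remaining single point comes out as an 8.9 kcal/mol barrier in electronic energy above the separated molecules at ωB97M-V/def2-TZVP//B3LYP-D3(BJ)/def2-SVP in the gas phase.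

The shifts are taken in the same order of levels. Set against B3LYP-D3(BJ)/def2-SVP, B3LYP/def2-SVP//B3LYP-D3(BJ)/def2-SVP raises the barrier, counted from the separated molecules, by 8.3 kcal/mol, both in electronic energy in the gas phase. Set against B3LYP-D3(BJ)/def2-SVP, M06-2X/def2-TZVP//B3LYP-D3(BJ)/def2-SVP raises the barrier, counted from the separated molecules, by 4.8 kcal/mol, both in electronic energy in the gas phase. Set against B3LYP-D3(BJ)/def2-SVP, ωB97M-V/def2-TZVP//B3LYP-D3(BJ)/def2-SVP raises the barrier, counted from the separated molecules, by 6.3 kcal/mol, both in electronic energy in the gas phase.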